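In `C[C:3](C)=[S+:4][O-:5].C[C:6]#[C:9]C1OCCO1>>C[C:3]1(C)[S:4][O:5][C:6](C)=[C:9]1C1OCCO1`, two bonds have to be made, C3-C9 and O5-C6, and the drawing breaks none outright. As drawn, from left to right, this step is a 1,3-dipolar cycloaddition of a sulfine (a thiocarbonyl oxide) to an alkyne. The sulfine `C[C:3](C)=[S+:4][O-:5]` is a chain of three heavy atoms: C3 carries two methyl groups and is double-bonded to S4, which bears a formal positive charge, and S4 is singly bonded to O5, which bears a formal negative charge. The alkyne `C[C:6]#[C:9]C1OCCO1` has its triple bond between C6 and C9. C6 carries a methyl group; C9 carries a dioxolane ring, attached through the ring carbon that stands between the two ring oxygens. The new bond C3-C9 joins the dimethyl-substituted end of the sulfine to the ring-bearing alkyne carbon, and the new bond O5-C6 joins the oxygen to the methyl-bearing alkyne carbon. C3-S4 drops to a single bond, and C9-C6 drops to a double bond. In the product `C[C:6]1=[C:9](C2OCCO2)[C:3](C)(C)[S:4][O:5]1`, a five-membered ring runs through C3, S4, O5, C6 and C9, and S4 and O5 carry no formal charge. As its zero a barrier has the separated molecules; nothing was optimised in a solvent model: the gas-phase geometries are kept, and the energy in such a model is computed on them as they are; the level is B3LYP-D3(BJ)/def2-SVP throughout, and the kind of energy is electronic. This step has a barrier of 10.2 kcal/mol in the gas phase and one of 15.0 kcal/mol in a conductor-like polarizable continuum model of acetonitrile, a shift of +4.8 kcal/mol with the change of medium. Among the steps counted for the class, 695 in all, the barrier shifts by a median of +3.1 kcal/mol, in eight of ten steps by +1.5 kcal/mol to +4.2 kcal/mol; this step is one of the counted; it lies above that span. With a further step of the class in view, add 3.1 kcal/mol to the value in the gas phase, and the result estimates that step's barrier in the conductor-like model of acetonitrile, in most cases within 1.6 kcal/mol (so far does the span reach from its median); the margin speaks of the shift alone and leaves open whether the continuum model is right; the margin of this class is larger than half of its median shift (1.6 kcal/mol against 3.1 kcal/mol): in eight of ten counted steps the barrier shifts the same way, by +1.5 kcal/mol at one end and +4.2 kcal/mol at the other. Taking this step as the case, 10.2 kcal/mol plus 3.1 kcal/mol is 13.3 kcal/mol, while the conductor-like model of acetonitrile gives 15.0 kcal/mol, and that leaves 1.7 kcal/mol, outside the margin; had nothing been added, 4.8 kcal/mol would lie between the two.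

How often such an estimate holds was counted on some computed cases of the class; for further cases it may hold less often.

Oxidised sulfur needs a larger basis than def2-SVP. On the same geometries the more reliable ωB97M-V/def2-TZVP gives this step a gas-phase barrier of 20.9 kcal/mol.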